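Which bonds change in this reaction, and what does each reacting atom bear at the end?

Let us begin with the reaction as drawn: `C[Si](C)(C)C/C=[C:4]1\[CH2:8][C:2](=O)[O:3]1>>C[Si](C)(C)CC=[C:4]=[O:3].O=[C:2]=[CH2:8]`.

As drawn, from left to right, this step is a [2+2] cycloreversion of a 4-alkylidene beta-lactone to two ketenes.

Look at what sits on the reacting atoms. The reactant holds a four-membered ring. Going round it, C2 is joined to O3, O3 to C4, C4 to C8, and C8 back to C2. C2 is the carbonyl carbon of the lactone: it carries an exocyclic oxygen beside the ring oxygen O3. C8 is a methylene carbon, with two hydrogens beside its two ring bonds. O3 bears nothing beyond its bonds to C2 and C4. C4 bears no hydrogen; it carries an exocyclic double bond to an alkene carbon outside the ring. That alkene carbon holds one hydrogen and a methylene group, and this methylene group is attached to the silicon of a trimethylsilyl group, so the silicon stands three bonds away from C4. The trimethylsilyl group and its methylene link take no part in the bond changes as drawn.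

Now the bonds. Two ring bonds break, C8-C4 and C2-O3, and they lie opposite each other in the ring. The other two ring bonds, O3-C4 and C8-C2, remain, and each rises to a double bond. No new sigma bond forms anywhere, and the four ring atoms part as two pairs. In `C[Si](C)(C)CC=[C:4]=[O:3]`, C4 bears a new double bond to O3 beside its double bond to the alkene carbon. In `[CH2:8]=[C:2]=O`, C2 bears a new double bond to C8 beside its double bond to the carbonyl oxygen, and C8 is a methylene end.

In this class one molecule passes through the saddle point; level, geometries and harmonic frequencies: B3LYP-D3(BJ)/def2-SVP, gas phase; both barriers count from the reactant at its lowest located minimum.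

Added here is the change in zero-point energy, the energy that a molecule's vibrations keep even at absolute zero.

A correction of -3.1 kcal/mol leads from 50.9 kcal/mol in electronic energy to 47.8 kcal/mol with zero-point energy.

55 reactions of the class are counted: their median correction is -2.8 kcal/mol, and four of five run from -3.1 kcal/mol to -2.6 kcal/mol.

Among these reactions a correction of -2.8 kcal/mol brought the electronic barrier to the one with zero-point energy, within a margin of 0.3 kcal/mol, in at least four cases in five.

For this reaction the median correction gives 48.1 kcal/mol, the computed barrier 47.8 kcal/mol: a gap of 0.3 kcal/mol, inside the margin.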